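`CC(C)/[CH:6]=[S+:3]/[O-:1].FC(F)(F)[C:8]#[CH:5]>>CC(C)[C@H:6]1[S:3][O:1][C:8](C(F)(F)F)=[CH:5]1`

`CC(C)/[CH:6]=[S+:3]/[O-:1].CC[C:8]#[CH:5]>>CC[C:8]1=[CH:5][C@@H:6](C(C)C)[S:3][O:1]1`

The two reactions drawn here belong to one class: read from left to right, each is a 1,3-dipolar cycloaddition of a sulfine (a thiocarbonyl oxide) to an alkyne.

Both the trifluoromethyl member and the ethyl member start from the same sulfine. Its C6 carries one hydrogen and an isopropyl group and is double-bonded to S3, and S3 carries O1, with a positive charge drawn on sulfur and a negative charge on oxygen. The partner in each case is a terminal alkyne: C5 is the end carbon with its hydrogen, and C8 is the inner carbon. The bond work as drawn is identical for both. Two new bonds form, C6-C5 and O1-C8, so the two ends of the sulfine are tied to the two alkyne carbons. No bond breaks. C6-S3 drops to a single bond, and the C5-C8 triple bond becomes a double bond.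

The one change is the group on C8: a trifluoromethyl group in the trifluoromethyl member, an ethyl group in the ethyl member. It sits directly on a carbon that gains a new bond. Each product is a neutral five-membered ring of C6, S3, O1, C8 and C5, with the isopropyl group still on C6.

The geometries come from B3LYP-D3(BJ)/def2-SVP for both levels; electronic energy and the gas phase apply to every barrier here; at 1.0 kcal/mol or less a gap counts as too close to call; a barrier means, for both members, the height above the separated molecules.

At B3LYP-D3(BJ)/def2-SVP the calculation gives 9.2 kcal/mol for the trifluoromethyl member and 10.2 kcal/mol for the ethyl member; the gap, 1.0 kcal/mol, is too close to call.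

For the trifluoromethyl member the barrier at ωB97M-V/def2-TZVP is 19.2 kcal/mol, for the ethyl member it is 20.4 kcal/mol: the two lie 1.2 kcal/mol apart, and the trifluoromethyl member has the lower barrier.

Set against B3LYP-D3(BJ)/def2-SVP, ωB97M-V/def2-TZVP moves the trifluoromethyl member's barrier by +10.0 kcal/mol and the ethyl member's by +10.2 kcal/mol; the ethyl member's barrier less the trifluoromethyl member's makes a gap of +1.0 kcal/mol before the change and of +1.2 kcal/mol after, a move of 0.2 kcal/mol.

Taking the counted pairs of the class together, 562 pairs of 457 reactions, a barrier's move has a median size of 10.3 kcal/mol, a gap's move one of 0.5 kcal/mol, and eight of ten gaps move by no more than 1.1 kcal/mol; among the 276 pairs with a called gap at B3LYP-D3(BJ)/def2-SVP the order is the same at ωB97M-V/def2-TZVP for 214, the other way round for none and too close to call for 62; this pair is one of those counted.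

If a further pair of this class is in question, the gap at B3LYP-D3(BJ)/def2-SVP stands for the gap at ωB97M-V/def2-TZVP, give or take 1.1 kcal/mol in eight cases of ten; a single barrier is another matter: its median move, 10.3 kcal/mol, is at least twice the gap's, 0.5 kcal/mol; what is counted is what the change of level does to a pair's gap, not the error of either level.

The gap of this pair moves by 0.2 kcal/mol, which lies within the 1.1 kcal/mol that covers eight cases of ten; at B3LYP-D3(BJ)/def2-SVP the two are too close to call; at ωB97M-V/def2-TZVP the trifluoromethyl member has the lower barrier.

How often such an estimate holds was counted on some computed cases of the class; for further cases it may hold less often.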